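`CO[C:1]1=[C:9](OC)[C@@H:3](O[Si](C)(C)C)[C:4]1=O`

Methoxy groups stand on C1 and C9 and a trimethylsilyloxy group stands on C3 in the reaction as drawn, `CO[C:1]1=[C:9](OC)[C@@H:3](O[Si](C)(C)C)[C:4]1=O>>CO[C:1](/[C:9](OC)=[CH:3]/O[Si](C)(C)C)=[C:4]=O`. C3 also bears a hydrogen, C1 and C9 share the ring double bond, and C4 bears the carbonyl oxygen. The ring of the reactant has four atoms. Comparing the two sides of the drawing, C4-C3 breaks. C1-C9 drops to a single bond, while C9-C3 rises to a double bond and C4-C1 rises to a double bond.

The step drawn here, read from left to right, is an electrocyclic ring opening of a cyclobutenone to a vinylketene.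

The forecaster reasoned that the silyloxy group on C3 would act as a donor and rotate outward. Outward rotation was thought to lower the barrier relative to the unsubstituted ring. The forecaster argued that the two methoxy groups should stabilise the reactant somewhat. It reasoned that the methoxy group on C1 should mildly destabilise the ketene. The forecaster judged that these effects would partly offset the gain from opening the ring. The forecaster concluded that the barrier should stand below that of the unsubstituted ring and that the opening should be slightly uphill.

How high is the saddle point, and how does the figure vary with the way it is quoted? What follows is electronic energy at ωB97M-V/def2-TZVP on geometries from B3LYP-D3(BJ)/def2-SVP in the gas phase wherever nothing else is named, with each barrier counted from the reactant at its lowest located minimum. The calculation gives a 28.4 kcal/mol barrier in electronic energy above the reactant at its lowest located minimum at ωB97M-V/def2-TZVP//B3LYP-D3(BJ)/def2-SVP in the gas phase. For the height of the climb, the blind forecast of 24.0 kcal/mol for the barrier in electronic energy above the reactant at its lowest located minimum at ωB97M-V/def2-TZVP//B3LYP-D3(BJ)/def2-SVP in the gas phase was 4.4 kcal/mol too low.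

Zero-point energy is the energy of vibration that a molecule retains even in its lowest state. With that term included, the saddle point stands at a 26.9 kcal/mol barrier in electronic energy with zero-point energy above the reactant at its lowest located minimum at ωB97M-V/def2-TZVP//B3LYP-D3(BJ)/def2-SVP in the gas phase. Enthalpy brings a 26.8 kcal/mol barrier in enthalpy above the reactant at its lowest located minimum at ωB97M-V/def2-TZVP//B3LYP-D3(BJ)/def2-SVP in the gas phase. Next comes a 27.8 kcal/mol barrier in free energy (harmonic, 1 atm) above the reactant at its lowest located minimum at ωB97M-V/def2-TZVP//B3LYP-D3(BJ)/def2-SVP in the gas phase. The Grimme treatment of the low modes yields a 27.3 kcal/mol barrier in free energy (low modes after Grimme, 1 atm) above the reactant at its lowest located minimum at ωB97M-V/def2-TZVP//B3LYP-D3(BJ)/def2-SVP in the gas phase. A change of standard state gives a 27.8 kcal/mol barrier in free energy (harmonic, 1 M) above the reactant at its lowest located minimum at ωB97M-V/def2-TZVP//B3LYP-D3(BJ)/def2-SVP in the gas phase and a 27.3 kcal/mol barrier in free energy (low modes after Grimme, 1 M) above the reactant at its lowest located minimum at ωB97M-V/def2-TZVP//B3LYP-D3(BJ)/def2-SVP in the gas phase.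

The same geometries can also be carried to other levels of theory. Keeping the structures of the saddle point and of the minima on both sides as B3LYP-D3(BJ)/def2-SVP gave them, the barrier in electronic energy above the reactant at its lowest located minimum in the gas phase is 23.6 kcal/mol at B3LYP-D3(BJ)/def2-SVP, 27.0 kcal/mol at M06-2X/6-311+G(d,p), 27.9 kcal/mol at M06-2X/6-31G(d) and 28.4 kcal/mol at ωB97M-V/def2-TZVP. Each of the two remaining comparisons takes the geometry's own level as its reference. Set against B3LYP-D3(BJ)/def2-SVP, M06-2X/6-311+G(d,p)//B3LYP-D3(BJ)/def2-SVP raises the barrier, counted from the reactant at its lowest located minimum, by 3.4 kcal/mol, both in electronic energy in the gas phase. Set against B3LYP-D3(BJ)/def2-SVP, M06-2X/6-31G(d)//B3LYP-D3(BJ)/def2-SVP raises the barrier, counted from the reactant at its lowest located minimum, by 4.3 kcal/mol, both in electronic energy in the gas phase.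

What remains is where the step leads. The path ends with an 18.4 kcal/mol reaction energy in electronic energy between the minima at the two ends of the path at ωB97M-V/def2-TZVP//B3LYP-D3(BJ)/def2-SVP in the gas phase. The two ends also carry a 14.5 kcal/mol reaction energy in electronic energy between the minima at the two ends of the path at B3LYP-D3(BJ)/def2-SVP in the gas phase. The two sides show an 18.5 kcal/mol reaction energy in electronic energy between the separate, relaxed molecules of the two sides at ωB97M-V/def2-TZVP//B3LYP-D3(BJ)/def2-SVP in the gas phase. The blind forecast of 5.0 kcal/mol for the reaction energy in electronic energy between the separate, relaxed molecules of the two sides at ωB97M-V/def2-TZVP//B3LYP-D3(BJ)/def2-SVP in the gas phase was 13.5 kcal/mol too low.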